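`c1cc(-[c:7]2nc[cH:2][n:8][n:4]2)co1.Fc1ccccc1[C:3]#[CH:6]`

Two bonds have to form, C2-C6 and C7-C3, and two have to break, C2-N8 and N4-C7, in the step `c1cc(-[c:7]2nc[cH:2][n:8][n:4]2)co1.Fc1ccccc1[C:3]#[CH:6]>>Fc1ccccc1-[c:3]1[c:7](-c2ccoc2)nc[cH:2][cH:6]1.[N:4]#[N:8]`. As drawn, from left to right, this step is a Diels-Alder reaction of a triazine or pyridazine with an alkyne in which dinitrogen leaves in the same kinetic step. From the saddle point the path followed at this level leads down to the aromatic ring and dinitrogen and passes the bicyclic adduct's geometry without stopping at a minimum. In the drawing, partner A is `[cH:2]1cn[c:7](-c2ccoc2)[n:4][n:8]1`, which bears C2, N4, C7 and N8, and partner B is `[CH:6]#[C:3]c1ccccc1F`, which bears C3 and C6.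

The central ring of partner A has six atoms. Within it, C2 is bonded to N8, N8 to N4 and N4 to C7, so the two breaking bonds flank the pair that leaves as dinitrogen. C7 carries the five-membered oxygen ring, while C2 carries a hydrogen. On partner B, C3 carries the fluorinated benzene ring and C6 a hydrogen. The new bond C2-C6 thus joins two carbons that bear hydrogen, and the new bond C7-C3 joins two carbons that bear rings. Which of the two new bonds has come further at the saddle point, and do the two breaking bonds move with them? Which partner gives electrons, and what does it cost to bend each one into shape?

The optimised saddle-point structure has C2-C6 at 1.88 Å and C7-C3 at 2.67 Å and C2-N8 at 1.40 Å and N4-C7 at 1.38 Å at the transition state. Partner A began with a C2-N8 distance of 1.33 Å at the reactant end of the path and an N4-C7 distance of 1.35 Å. The new ring bonds end at a C2-C6 distance of 1.39 Å at the product end of the path and a C7-C3 distance of 1.42 Å.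

Progress along each bond needs a second measure. By bond order is meant the Wiberg bond order in the IAO basis, by charge the IAO charge, at B3LYP-D3(BJ)/def2-SVP. Of the new bonds, C2-C6 stands at 36% of its change in bond order at the transition state, and C7-C3 stands at 11% of its change in bond order. Of the bonds in the old ring, C2-N8 stands at 20% of its change in bond order, and N4-C7 stands at 10% of its change in bond order. As for the sequence, along the path C7-C3 lags behind C2-C6, and along the path C2-C6 changes before C2-N8. Within partner A, along the path C2-N8 and N4-C7 change together. Where does this place the saddle point between reactant and product? The saddle point is early, and on average the four forming and breaking bonds stand at 20% of their change in bond order at the transition state. The path runs in two stages through a single transition state, with no minimum between them.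

Which partner gives electrons? Orbital energies offer one measure, and the gap from the HOMO of partner B to the LUMO of partner A at B3LYP-D3(BJ)/def2-SVP, 4.5 eV, is smaller than the gap from the HOMO of partner A to the LUMO of partner B at B3LYP-D3(BJ)/def2-SVP, 5.2 eV. The charge at the saddle point offers a second: partner B has given up 0.05 e of charge at the transition state, and partner A has taken up 0.05 e of charge at the transition state.

How high is the climb to this point? What follows is electronic energy at M06-2X/def2-TZVP on geometries from B3LYP-D3(BJ)/def2-SVP in the gas phase, with each barrier counted from the complex of the two partners, wherever nothing else is named. The calculation arrives at a barrier of 28.7 kcal/mol above the complex of the two partners, in electronic energy at M06-2X/def2-TZVP//B3LYP-D3(BJ)/def2-SVP in the gas phase. What does it cost to bend each partner into shape, and what comes back once the bent partners interact? The 19.9 kcal/mol of electronic energy to distort partner A, the 11.4 kcal/mol of electronic energy to distort partner B and the electronic interaction energy of -16.8 kcal/mol between them add up to the barrier of 14.5 kcal/mol in electronic energy above the separated molecules at B3LYP-D3(BJ)/def2-SVP in the gas phase. Where does the step end? The path closes on a -91.6 kcal/mol reaction energy between the minima at the two ends of the path, in electronic energy at M06-2X/def2-TZVP//B3LYP-D3(BJ)/def2-SVP in the gas phase.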